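Question: for the step `C[C:7](=O)[NH:3]C[C@@H:6](C)[O:4]O>>C[C:7](=O)[O:4]O.C[C@@H:6]1C[NH:3]1`, which bonds change, how far has each come at the saddle point, and how high is the barrier?

Read the drawn structures to begin with. In the reactant `C[C:7](=O)[NH:3]C[C@@H:6](C)[O:4]O`, N3 is an amide nitrogen: it carries a hydrogen, the acetyl carbon C7 and a methylene group. That methylene group is bonded to C6, which carries a methyl group and the hydroperoxy oxygen O4. N3 and C6 are thus separated by one carbon. In the products, O4 sits on C7 in `C[C:7](=O)[O:4]O`, and N3 is bonded to C6 in the three-membered ring of `C[C@@H:6]1C[NH:3]1`. Two bonds form, C6-N3 and C7-O4. Two bonds break, C6-O4 and N3-C7. The four reacting atoms form a ring of four atoms at the transition state.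

The forecaster reasoned that such a four-centre exchange forces a frontside displacement at C6. It reasoned that the amide nitrogen is a poor nucleophile, and that a small ring must be built at the cost of the amide's delocalisation, so the barrier should be very high. The forecaster pictured O4 adding to the acyl carbon in a tetrahedral-like arrangement, so that N3-C7 would be only slightly stretched. The forecaster thought that closing C6-N3 needs only an angle to contract, so this contact should have shrunk close to its final length. The forecaster judged that nitrogen would assist a cation-like C6, so that C6-N3 would be further along than N3-C7 at the saddle point.

Bond orders (Wiberg, IAO basis) and IAO charges are ours, at B3LYP-D3(BJ)/def2-SVP on the geometries of the RGD1 data set. The saddle point and the energies are that set's own: electronic energies at B3LYP-D3/TZVP in the gas phase, each side as the set optimised it, each molecule on its own. The set assigned the saddle point to this reaction with a trained classifier, and it reports no path followed from it at a DFT level.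

The optimised saddle point has 2.05 Å for C6-N3 and 1.66 Å for C7-O4 and 2.45 Å for C6-O4 and 1.49 Å for N3-C7 at the transition state. For the ring-closing contact, the forecast of 1.75 Å for C6-N3 was 0.30 Å too short. The forecast of 1.55 Å for N3-C7 was 0.06 Å too long, which counts as a hit.

How far has each bond come? On the breaking side, C6-O4 has made 79% of its change in bond order, and N3-C7 has made 28% of its change in bond order. On the forming side, C6-N3 has made 43% of its change in bond order, and C7-O4 has made 54% of its change in bond order. Around C6, at the transition state, C6-N3 is less advanced than C6-O4. Around C7, at the transition state, C7-O4 is further along than N3-C7. As to the two bonds at nitrogen, the blind forecast that C6-N3 would be further along than N3-C7 at the transition state has the numbers leaning in its favour: they put C6-N3 ahead, though not by enough on every measure for a firm call. Over the whole ring, on average the four forming and breaking bonds stand at 51% of their change in bond order at the transition state, and the saddle point is central.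

Now the energies. The calculation gives a barrier above the reactant that comes to 83.5 kcal/mol. On this height, the blind forecast of 80.0 kcal/mol for the barrier was 3.5 kcal/mol too low. Comparing the two sides yields a reaction energy that comes to 41.4 kcal/mol. For the way back there is a reverse barrier above the separate products that comes to 42.1 kcal/mol.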